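I start with what the drawings show. The first reactant is `CC[C@H:7](C[Si](C)(C)C)[C:9](=O)[N:3]=[N+:5]=[N-:8]`. The second is `CC[C@@H:7](C(C)C)[C:9](=O)[N:3]=[N+:5]=[N-:8]`. Both have a carbonyl carbon C9 bound to the chain N3, N5, N8. Both have an ethyl group and a hydrogen on C7. One group differs. The (trimethylsilyl)methyl member has a methylene on C7, and the silicon sits on that methylene. The isopropyl member has a branched carbon directly on C7, with two methyl groups on it.

What must happen? I read the step off `CC[C@H:7](C[Si](C)(C)C)[C:9](=O)[N:3]=[N+:5]=[N-:8]>>CC[C@H:7](C[Si](C)(C)C)[N:3]=[C:9]=O.[N:5]#[N:8]`. C7-N3 forms. C7-C9 breaks. N3-N5 breaks, and N5 leaves with N8 as dinitrogen. C9-N3 rises to a double bond, and N5-N8 rises to a triple bond. One bond forms and two break. C7 moves from C9 to N3 and carries its group with it. The change sits on C7 itself. C7 gains one bond and loses another.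

From the structures alone, what would one expect? The forecaster reasoned that the migrating carbon would take on positive character as it moves. It thought a silicon one carbon away from C7 would be well placed to help. The forecaster expected the carbon-silicon bond to donate electron density into C7 more strongly than a carbon-carbon or carbon-hydrogen bond would. The isopropyl group should act as a plain alkyl donor. The forecaster concluded that the (trimethylsilyl)methyl member would have the lower barrier, and it guessed a definite gap between the two.

For the energies, barriers are counted from the reactant at its lowest located minimum; unless something else is named they are given in electronic energy, in the gas phase, at ωB97M-V/def2-TZVP//B3LYP-D3(BJ)/def2-SVP. The blind forecast that the (trimethylsilyl)methyl member would have the lower barrier does not hold: the barrier in electronic energy above the reactant at its lowest located minimum at ωB97M-V/def2-TZVP//B3LYP-D3(BJ)/def2-SVP in the gas phase for the isopropyl member, 25.5 kcal/mol, is lower than that for the (trimethylsilyl)methyl member, 26.8 kcal/mol. Member against member, the barrier in electronic energy above the reactant at its lowest located minimum at ωB97M-V/def2-TZVP//B3LYP-D3(BJ)/def2-SVP in the gas phase of the (trimethylsilyl)methyl member lies 1.3 kcal/mol above that of the isopropyl member. The blind forecast of 2.0 kcal/mol for the gap by which the (trimethylsilyl)methyl member would lie below the other, both barriers taken in electronic energy above the reactant at its lowest located minimum at ωB97M-V/def2-TZVP//B3LYP-D3(BJ)/def2-SVP in the gas phase, came out 3.3 kcal/mol too large.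

I turn to the transition state of each member. By bond order is meant the Wiberg bond order in the IAO basis, by charge the IAO charge, at B3LYP-D3(BJ)/def2-SVP. The group that differs stands on C7. The two bonds at C7 are C7-N3 and C7-C9, and I ask about these next. Then I ask about N3-N5. The charges on C7, C9, N3 and N5 belong in the same look. The two members are about the same in the share of its change in bond order that C7-N3 has made, the share of its change in bond order that C7-C9 has made, the share of its change in bond order that N3-N5 has made, the charge on C7, the charge on C9, the charge on N3 and the charge on N5, all at the transition state.

Now I compare the bonds inside each member. N3-N5 is further along than C7-N3 at the transition state of the (trimethylsilyl)methyl member, and N3-N5 is further along than C7-C9 at the transition state of the (trimethylsilyl)methyl member. At the transition state of the isopropyl member, N3-N5 is further along than C7-N3, and N3-N5 is further along than C7-C9 at the transition state of the isopropyl member. On the path from reactant to products, the transition state is early in both members.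

Where does the step end? C7 sits on N3, and N3 and the oxygen flank C9. For the (trimethylsilyl)methyl member that end is `CC[C@H](C[Si](C)(C)C)N=C=O` and `N#N`, and the calculation puts there a reaction energy of -53.4 kcal/mol in electronic energy between the separate, relaxed molecules of the two sides at ωB97M-V/def2-TZVP//B3LYP-D3(BJ)/def2-SVP in the gas phase for the (trimethylsilyl)methyl member. The isopropyl member ends at `CC[C@H](N=C=O)C(C)C` and dinitrogen, with a reaction energy of -54.4 kcal/mol in electronic energy between the separate, relaxed molecules of the two sides at ωB97M-V/def2-TZVP//B3LYP-D3(BJ)/def2-SVP in the gas phase for the isopropyl member.

I close with a second pair of barriers. The barrier in electronic energy above the reactant at its lowest located minimum at B3LYP-D3(BJ)/def2-SVP in the gas phase for the isopropyl member, 33.8 kcal/mol, and that for the (trimethylsilyl)methyl member, 34.5 kcal/mol, are about the same.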